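Which groups sit on the reacting atoms, as drawn in `COC(=O)[CH:5]=[N+:6]=[N-:1].C[CH:7]=[S:8]>>COC(=O)[C@@H:5]1[N:6]=[N:1][C@H:7](C)[S:8]1`?

C5 of `COC(=O)[CH:5]=[N+:6]=[N-:1]` bears one hydrogen and the ester group, whose carbonyl carbon is bonded straight to C5 and whose single-bonded oxygen carries a methyl group. N6, with a formal positive charge, stands between C5 and N1. N1, with a formal negative charge, is the end of the chain and bears no group. In `C[CH:7]=[S:8]`, C7 bears one hydrogen and a methyl group. S8 is bonded to C7 alone, by a double bond.

As drawn, from left to right, this step is a 1,3-dipolar cycloaddition of a diazo compound to a thiocarbonyl group.

Which new bonds join the two molecules? Two bonds form. C5-S8 is a new bond from the carbon end of the diazo chain to the sulfur of the thiocarbonyl group. N1-C7 is a new bond from the nitrogen end of that chain to the carbon of the thiocarbonyl group.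

What happens to the bonds already there? C5-N6, drawn double in the reactant, drops to a single bond. S8-C7 also drops to a single bond. Between the two nitrogens a double bond is drawn on both sides of the arrow, and the formal charges on N6 and N1 are gone in the product.

What does the product look like as drawn? It is a ring that runs from C5 through N6, N1, C7 and S8 and back to C5. C5 still bears its hydrogen and the ester group, and its ring neighbours are N6 and S8. C7 still bears its hydrogen and the methyl group, and its ring neighbours are N1 and S8. The sulfur stands between the two carbons that carry the groups, and both of these carbons are drawn as stereocentres.

What shape do the reacting atoms take on the way there? At the saddle point, C5, N6, N1, C7 and S8 form a ring of five atoms, with the ester's carbonyl group s-cis to the reacting C5-N6 double bond.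

How far a bond has come means the share that it has made of its change in Wiberg bond order between the path's two ends; energies are electronic, at B3LYP-D3(BJ)/def2-SVP, in the gas phase, counted from the complex of the two partners. The step has a barrier of 11.0 kcal/mol and a reaction energy of -18.2 kcal/mol. The saddle point has C5-S8 at 2.44 Å (bond order 0.34) and N1-C7 at 2.16 Å (bond order 0.36). There the two forming bonds have come 35% of their way on the mean; in its class, 49 steps computed alike, the median is 31% and eight of ten lie between 27% and 37%: this step lies inside that span. These steps split at their median reaction energy, -23.1 kcal/mol: the more downhill half has its saddle points at a median of 28%, the other half at 36%: in this class the bonds have come less far at the saddle points of the more downhill steps; this step is of the less downhill half. Three classes computed alike, in the order of their median reaction energies, each with that median and with the median of how far the bonds have come at its saddle points: 39 steps of the kind a [2+2] cycloaddition of a ketene with an alkyne to a cyclobutenone: -40.0 kcal/mol, 42%; this step's own class, 49 steps: -23.1 kcal/mol, 31%; 65 steps of the kind a sulfoxide syn elimination: +1.2 kcal/mol, 50%. On a next step of this step's class allow for 6 points to either side of the class's median: eight of ten or more of its steps lie within that; less far the more downhill that next step is. This step's reaction energy is better taken from ωB97M-V/def2-TZVP, which on the same geometries gives -25.2 kcal/mol. At ωB97M-V/def2-TZVP the median reaction energy for this step's class would be about -31 kcal/mol in place of -23.1 kcal/mol. At ωB97M-V/def2-TZVP the median reaction energy for the sulfoxide syn elimination would be about +10 kcal/mol in place of +1.2 kcal/mol.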